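At the reactant end of the path the named atoms still belong to two molecules, and the step is drawn as `CN=[C:4]=[N:1]C1CCCC1.[O:9]=[CH:7][OH:5]>>C/N=[C:4](/[NH:1]C1CCCC1)[O:9][CH:7]=[O:5]`. The step drawn here, read from left to right, is an addition of a carboxylic acid to a carbodiimide over a ring of six, giving the O-acylisourea.

Read the left side of the drawing. In the carbodiimide `CN=[C:4]=[N:1]C1CCCC1`, C4 is the central carbon, doubly bonded to N1 and to a second nitrogen. N1 carries the cyclopentyl ring and the second nitrogen a methyl group. In the acid `[O:9]=[CH:7][OH:5]`, C7 bears a hydrogen of its own, a double bond to O9 and a single bond to O5, and O5 carries H5.

Now read the right side. The former H5 stands on N1, and O9 is bonded to C4. So two bonds form, N1-H5 and C4-O9, and one breaks, O5-H5. As drawn, N1-C4 drops to a single bond, O9-C7 drops to a single bond, and C7-O5 rises to a double bond. The oxygen drawn double on the left is the one that ends on C4, and the oxygen that gives up H5 ends doubly bonded to C7. The second nitrogen keeps its double bond to C4. C7 stays bonded to both oxygens. The cyclopentyl ring and the methyl group carry no label, and none of their bonds changes.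

Two conventions carry the numbers from here on. The level is B3LYP-D3(BJ)/def2-SVP in the gas phase, the energies are given in electronic energy and a barrier is counted from the complex of the two partners, unless something else is named. Bond orders are Wiberg bond orders in the IAO basis and charges are IAO charges.

Take H5, bound to O5 on the left, and O9, the oxygen bound for C4. Where do these atoms stand in the stretch in which the bonds change? At 4% of the stretch of the path in which the bonds change, the electronic energy at B3LYP-D3(BJ)/def2-SVP in the gas phase is 4.5 kcal/mol above the complex of the two partners, with N1-H5 at 1.60 Å (bond order 0.19), C4-O9 at 2.48 Å (0.03), O5-H5 at 1.02 Å (0.66).

Where does the transition state lie? The transition state comes at 41% of the stretch of the path in which the bonds change. At the transition state the three forming and breaking bonds stand, on average, at 53% of their change in bond order; under 40% counts as early and over 60% as late, so it is central; the per cent of the stretch measures something else, the place on the way.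

Do the three bonds change together, or one after the other? Along the path O5-H5 and N1-H5 change together, and along the path N1-H5 changes before C4-O9. N1-H5 reaches half of its change at 33% of the stretch of the path in which the bonds change, and C4-O9 reaches half of its change at 64% of that stretch. The path has a single stage.

How high is the transition state? The calculation gives a 14.3 kcal/mol barrier in electronic energy above the complex of the two partners at B3LYP-D3(BJ)/def2-SVP in the gas phase. Beside it stands a 15.8 kcal/mol barrier in electronic energy above the complex of the two partners at ωB97M-V/def2-TZVP//B3LYP-D3(BJ)/def2-SVP in the gas phase.

Which of the bonds has come further at the transition state? N1-H5 is further along than C4-O9 at the transition state, and O5-H5 and N1-H5 are about equally far along at the transition state.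

The atoms to look at on the saddle point itself are H5, between N1 and O5, and O9, facing C4. At 41% of the stretch of the path in which the bonds change, the electronic energy at B3LYP-D3(BJ)/def2-SVP in the gas phase is 14.3 kcal/mol above the complex of the two partners, with N1-H5 at 1.12 Å (bond order 0.61), C4-O9 at 2.14 Å (0.21), O5-H5 at 1.43 Å (0.25). The path goes on beyond the point at 41% of that stretch: the energy there is still 18.3 kcal/mol above the minimum at the product end of the path. The step comes out with a -4.0 kcal/mol reaction energy in electronic energy between the minima at the two ends of the path at B3LYP-D3(BJ)/def2-SVP in the gas phase.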